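`O=[CH:9][NH:3][CH2:8]CO`

As drawn, a formyl group sits on N3 and a hydroxymethyl group sits on C8 in the step `O=[CH:9][NH:3][CH2:8]CO>>O=[CH2:9].[H]/[N:3]=[CH:8]/CO`. What is called its class here: steps of two public data sets, computed anew, whose bonds form, break and change in order between the same elements and in the same pattern as this one's.

What is the reactant? It is `O=[CH:9][NH:3][CH2:8]CO`, an open-chain formamide. The carbonyl carbon C9 carries its oxygen and one hydrogen and is bonded to N3. N3 carries one hydrogen and links C9 to C8. C8 is a saturated carbon with two hydrogens, one of them H8, and it bears the hydroxymethyl group. The carbon and oxygen of that group carry no label, and none of the bonds that change touches them. The carbonyl oxygen carries no label either. No atom bears a formal charge, in the reactant or in the products.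

Which bonds change? Two bonds break and one forms. N3-C9 breaks, and this parts the formyl carbon from the nitrogen. C8-H8 breaks. C9-H8 forms. C8-N3 rises to a double bond.

Which atoms take part in all this? C8, N3, C9 and H8 are the reacting atoms, and at the saddle point they form a ring of four atoms. H8 is the atom that changes partner: it is bonded to C8 in the reactant and to C9 in the product.

What comes out? Two molecules, where the reactant was one. The first is `[CH2:9]=O`, formaldehyde, whose carbon C9 now bears the former H8 beside its own hydrogen. The second is `[H]/[N:3]=[CH:8]/CO`, an imine, whose new double bond joins C8 to N3; N3 bears one hydrogen, and C8 bears one hydrogen and the hydroxymethyl group.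

Barriers from the minimum at the reactant end of the path, in electronic energy, in the gas phase, on geometries optimised at B3LYP-D3(BJ)/def2-SVP.

From B3LYP/def2-SVP to B3LYP-D3(BJ)/def2-SVP this step's barrier goes from 87.9 kcal/mol to 87.6 kcal/mol: by -0.3 kcal/mol.

The class's own record, 86 steps computed alike: a median move of -0.3 kcal/mol, eight of ten from -0.7 kcal/mol to +0.2 kcal/mol: this step lies inside that span.

Between B3LYP/def2-SVP and B3LYP-D3(BJ)/def2-SVP the class's median move is small, -0.3 kcal/mol: on a next step of this class computed alike it is the allowance that counts: 0.5 kcal/mol around the barrier at B3LYP/def2-SVP with the median added, as in eight of ten or more of these steps.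

For this step too the sum came within the allowance: 87.6 kcal/mol, 0.0 kcal/mol from its barrier at B3LYP-D3(BJ)/def2-SVP; taken as it is, the barrier at B3LYP/def2-SVP misses that at B3LYP-D3(BJ)/def2-SVP by 0.3 kcal/mol; this step is one of the 86 steps counted.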